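The forecaster thought at once of a dipole adding across an alkene to close a five-membered ring. The two starting molecules need names before that reasoning can be retold: partner A is `[CH2-:5][N+:2]#[C:3]CC`, which bears N2, C3 and C5, and partner B is `C/[CH:8]=[CH:9]/C=O`, which bears C8 and C9. As drawn, partner A carries a formal negative charge on the methylene carbon C5 and a formal positive charge on N2, which is triply bonded to C3. Partner B has the C9-C8 double bond, with a methyl group on C8 and the aldehyde group on C9. In the product `CC[C:3]1=[N:2][CH2:5][C@H:8](C)[C@H:9]1C=O` two new bonds have formed, C3-C9 and C5-C8, and the ring they close holds five atoms.

The forecaster reasoned that C5 would be the end of the dipole that pushes electrons. It thought the aldehyde group would pull electron density out of the alkene, so that C8 should be the carbon most ready to accept them. The methyl group on C8 was expected to soften that pull a little, and the forecaster judged that it would not reverse it. On the C5-C8 contact the forecaster expected a clearly shorter distance at the saddle point than on C3-C9. It reasoned that C3-C9 would close mostly once the saddle point had been passed.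

For the height of the barrier the forecaster argued from orbitals. It thought the dipole should have a high-lying filled orbital, and it thought the enal should be a very good partner for it. The forecaster concluded that the orbital gap would be small and that the climb from the complex should be low. With both new bonds still long, the forecaster expected a saddle point that still looks like two separate molecules.

Now to what the calculation says about the transition state with the aldehyde carbonyl group s-trans to the C9-C8 double bond, starting with geometry. The optimised saddle point has C3-C9 at 2.56 Å at the transition state. The forecast of 2.65 Å for C3-C9 is 0.09 Å longer than the calculated value and counts as a hit. The other new contact comes out as C5-C8 at 2.49 Å. For this distance, the forecast of 2.25 Å for C5-C8 is 0.24 Å shorter than the calculated value. At the far end, in the finished ring, the calculation finds C3-C9 at 1.54 Å at the product end of the path and C5-C8 at 1.55 Å.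

The orbital energies come next. In the computed frontier levels, the gap from the HOMO of partner A to the LUMO of partner B at B3LYP-D3(BJ)/def2-SVP, 3.6 eV, is smaller than the gap from the HOMO of partner B to the LUMO of partner A at B3LYP-D3(BJ)/def2-SVP, 6.8 eV.

How far have the bonds come at the saddle point? A word on definitions is needed here: by bond order is meant the Wiberg bond order in the IAO basis, by charge the IAO charge, at B3LYP-D3(BJ)/def2-SVP. By that count, C3-C9 stands at 13% of its change in bond order at the transition state, and C5-C8 stands at 25% of its change in bond order. The alkene bond of partner B appears as C9-C8 with a bond order of 1.60, and inside partner A there is C5-N2 with a bond order of 1.38. Over the pair of new bonds, on average the two forming bonds stand at 19% of their change in bond order. As to where the saddle point lies on the path, the blind forecast that the transition state would be early holds: the saddle point is early.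

That leaves the energies, and the convention for them: energies are given in electronic energy at ωB97M-V/def2-TZVP//B3LYP-D3(BJ)/def2-SVP in the gas phase, unless something else is named, and a barrier is counted from the complex of the two partners. Splitting the energy at the saddle point into parts tells what each molecule pays to reach its shape there: the 11.2 kcal/mol of electronic energy to distort partner A, the 3.7 kcal/mol of electronic energy to distort partner B and the electronic interaction energy of -16.9 kcal/mol between them add up to the barrier of -2.0 kcal/mol in electronic energy above the separated molecules at B3LYP-D3(BJ)/def2-SVP in the gas phase. Across the whole step the calculation gives a reaction energy of -68.4 kcal/mol in electronic energy between the minima at the two ends of the path at ωB97M-V/def2-TZVP//B3LYP-D3(BJ)/def2-SVP in the gas phase. The climb itself is a barrier in electronic energy above the complex of the two partners at ωB97M-V/def2-TZVP//B3LYP-D3(BJ)/def2-SVP in the gas phase that comes to 6.2 kcal/mol. The blind forecast of 7.0 kcal/mol for the barrier in electronic energy above the complex of the two partners at ωB97M-V/def2-TZVP//B3LYP-D3(BJ)/def2-SVP in the gas phase lies 0.8 kcal/mol over the calculated value and counts as a hit.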